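For the bonds to be made and broken, the labels in `C[C:6]1(C)[CH:9]=[CH:7][CH:8]=[C:2](c2ccc([N+](=O)[O-])cc2)[S:5]1>>C[C:6](C)=[CH:9]/[CH:7]=[CH:8]\[C:2](c1ccc([N+](=O)[O-])cc1)=[S:5]` are the place to start. The reactant is a six-membered ring of one sulfur atom and five carbon atoms. S5 is joined to C2 and C6 by single bonds. C6 is the saturated ring carbon: it bears two methyl groups, and its other ring neighbour is C9. C9, C7 and C8 each carry one hydrogen. C9-C7 and C8-C2 are the two ring double bonds, with the single bond C7-C8 between them. C2, the other carbon next to sulfur, carries a phenyl ring with a nitro group para to the point of attachment. One bond goes in this step: S5-C6 breaks and the ring opens to a chain, and no two atoms that were apart become bonded. S5-C2 rises to a double bond, and S5 now has C2 as its one neighbour. C6-C9 rises to a double bond at the other end of the chain. C9-C7 and C8-C2 each drop to a single bond, and C7-C8 rises to a double bond, drawn cis.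

This reaction's class has a card (the numbers of one class's reactions, counted together), which rests on 37 reactions of our own computing; each is, as drawn, a six-electron ring opening of a 2H-thiopyran, in which the bond from sulfur to the saturated ring carbon breaks, to an open-chain thiocarbonyl compound with a cis middle double bond; these reactions all start from 2,2-dimethyl-2H-thiopyran, a 2,2-dimethyl-2H-thiopyran with one further group at position 3, 4, 5 or 6, or a 2H-thiopyran whose only group stands at position 6. Energies are electronic energies at ωB97M-V/def2-TZVP//B3LYP-D3(BJ)/def2-SVP in the gas phase; a barrier counts from the minimum at the reactant end of the path. Eight of ten barriers of the card lie between 30.2 kcal/mol and 32.4 kcal/mol; the median is 31.6 kcal/mol. On its own members, one left out at a time, the card's estimate errs by 1.2 kcal/mol on the mean and stays within two kcal/mol for 89% of them. The estimate for this reaction is 31.6 kcal/mol: the median of the members beside it. This reaction's barrier from the calculation itself is 31.2 kcal/mol. This reaction's barrier falls inside the span of eight of ten of the card's barriers. 0.4 kcal/mol too high: so the estimate came out, a miss smaller than the card's mean error of 1.2 kcal/mol. At the saddle point, S5-C6: between 2.61 Å and 2.70 Å in eight of ten of the card's reactions, 2.65 Å by the card's estimate, 2.65 Å in the calculation.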